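`C[C:3](C)([N:9]=[CH2:2])[NH2:6]`

The bonds of this step change in a ring of four atoms at the saddle point, made up of C2, N9, C3 and N6, and the reaction as drawn is `C[C:3](C)([N:9]=[CH2:2])[NH2:6]>>C[C:3](C)=[N:9][CH2:2][NH2:6]`. The bonds that change in this step: a carbon-nitrogen bond forms, a carbon-nitrogen bond breaks, a carbon-nitrogen single bond becomes a double bond and a carbon-nitrogen double bond becomes a single bond; the members of its class, steps that start from one molecule, drawn from a public data set and recomputed here, share this pattern. For the class it counts which bonds change and which of them share an atom, nothing else in the molecule; no member has more than 10 non-hydrogen atoms. The reactant is a neutral open-chain imine. The saturated carbon C3 has four neighbours: two methyl groups, the primary amino nitrogen N6 and the imine nitrogen N9, so two nitrogens share one carbon. N9 links C3 to C2, a terminal methylene carbon with two hydrogens. N6 bears two hydrogens. N6 and C2, the two atoms of the new bond, stand three bonds apart in the reactant. In the step C3-N6 breaks and N6-C2 forms. C2-N9 drops to a single bond and C3-N9 rises to a double bond. The product is an imine isomer of the reactant: its new double bond joins N9 to C3, which now bears the two methyl groups, and its new single bond gives C2 the amino group N6, and C2 bears two nitrogens and two hydrogens. In this class one molecule passes through the saddle point; level, geometries and harmonic frequencies: B3LYP-D3(BJ)/def2-SVP, gas phase; both barriers count from the minimum at the reactant end of the path. At absolute zero the vibrations still hold energy, the zero-point energy; its change up to the saddle point corrects the electronic barrier. With zero-point energy the barrier of this step reads 59.3 kcal/mol, in electronic energy 60.7 kcal/mol: they differ by the correction, -1.4 kcal/mol. -1.6 kcal/mol is the median correction over 99 of the class's steps, and -2.5 kcal/mol to -0.8 kcal/mol holds four in five of them; the step told here lies inside that range. To estimate a further step of this class, take 1.6 kcal/mol off its electronic barrier and expect to be within 0.9 kcal/mol, as for at least four in five counted steps. Checked on this step itself: 59.1 kcal/mol from the rule, 59.3 kcal/mol from the calculation, a distance of 0.2 kcal/mol, inside the margin.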